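`C/[N+:7]([O-:9])=[CH:1]/c1ccc(F)cc1.[CH2:4]=[CH2:8]`

Two bonds have to be made in this step, C1-C4 and O9-C8, and none is broken outright. In `C/[N+:7]([O-:9])=[CH:1]/c1ccc(F)cc1` the carbon C1 bears the fluorophenyl ring and is drawn with a double bond to N7, which carries a methyl group, a formal positive charge and the negatively charged oxygen O9. The partner `[CH2:4]=[CH2:8]` offers only its two methylene ends, C4 and C8. When C1 binds C4 and O9 binds C8, the atoms C1, N7, O9, C8 and C4 are joined in a ring, and the product is `C[N:7]1[O:9][CH2:8][CH2:4][C@H:1]1c1ccc(F)cc1`. In the drawn structures C1-N7 drops to a single bond, and C4-C8 drops to a single bond as well. At the saddle point the reacting atoms form a ring of five atoms.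

The saddle point and the minima on both sides were optimised at B3LYP-D3(BJ)/def2-SVP; all other levels enter as single points on those geometries. Two questions are open. How high is the barrier at the geometry's own level? And how much does that number move when the functional or the basis set is exchanged?

For the convention, what follows is electronic energy at B3LYP-D3(BJ)/def2-SVP in the gas phase wherever nothing else is named, with each barrier counted from the separated molecules. The calculation gives an 11.2 kcal/mol barrier in electronic energy above the separated molecules at B3LYP-D3(BJ)/def2-SVP in the gas phase. The same functional with the dispersion term left out comes next, and the calculation gives an 18.8 kcal/mol barrier in electronic energy above the separated molecules at B3LYP/def2-SVP//B3LYP-D3(BJ)/def2-SVP in the gas phase. With the other basis set the calculation gives a 15.9 kcal/mol barrier in electronic energy above the separated molecules at B3LYP-D3(BJ)/def2-TZVP//B3LYP-D3(BJ)/def2-SVP in the gas phase. Turning to the other functionals, the calculation gives a 16.2 kcal/mol barrier in electronic energy above the separated molecules at M06-2X/def2-TZVP//B3LYP-D3(BJ)/def2-SVP in the gas phase. The two remaining levels give a 9.6 kcal/mol barrier in electronic energy above the separated molecules at PBE0-D3(BJ)/def2-SVP//B3LYP-D3(BJ)/def2-SVP in the gas phase and a 12.8 kcal/mol barrier in electronic energy above the separated molecules at ωB97X-D/def2-SVP//B3LYP-D3(BJ)/def2-SVP in the gas phase.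

What does each level say about the energy of the ring closure as a whole? The geometry's own level yields a reaction energy of -26.0 kcal/mol in electronic energy between the separate, relaxed molecules of the two sides at B3LYP-D3(BJ)/def2-SVP in the gas phase. The calculation then gives a reaction energy of -20.2 kcal/mol in electronic energy between the separate, relaxed molecules of the two sides at B3LYP/def2-SVP//B3LYP-D3(BJ)/def2-SVP in the gas phase, and beside it a reaction energy of -20.0 kcal/mol in electronic energy between the separate, relaxed molecules of the two sides at B3LYP-D3(BJ)/def2-TZVP//B3LYP-D3(BJ)/def2-SVP in the gas phase. For the other functionals the calculation gives a reaction energy of -30.1 kcal/mol in electronic energy between the separate, relaxed molecules of the two sides at M06-2X/def2-TZVP//B3LYP-D3(BJ)/def2-SVP in the gas phase. The list closes with a reaction energy of -33.6 kcal/mol in electronic energy between the separate, relaxed molecules of the two sides at PBE0-D3(BJ)/def2-SVP//B3LYP-D3(BJ)/def2-SVP in the gas phase and a reaction energy of -33.9 kcal/mol in electronic energy between the separate, relaxed molecules of the two sides at ωB97X-D/def2-SVP//B3LYP-D3(BJ)/def2-SVP in the gas phase.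

There remain the shifts of the barrier against the geometry's own level, in the same order of levels. By the calculation, going from B3LYP-D3(BJ)/def2-SVP to B3LYP/def2-SVP//B3LYP-D3(BJ)/def2-SVP, in electronic energy in the gas phase, raises the barrier, counted from the separated molecules, by 7.6 kcal/mol. Going from B3LYP-D3(BJ)/def2-SVP to B3LYP-D3(BJ)/def2-TZVP//B3LYP-D3(BJ)/def2-SVP, in electronic energy in the gas phase, raises the barrier, counted from the separated molecules, by 4.7 kcal/mol. Going from B3LYP-D3(BJ)/def2-SVP to M06-2X/def2-TZVP//B3LYP-D3(BJ)/def2-SVP, in electronic energy in the gas phase, raises the barrier, counted from the separated molecules, by 5.0 kcal/mol. Going from B3LYP-D3(BJ)/def2-SVP to PBE0-D3(BJ)/def2-SVP//B3LYP-D3(BJ)/def2-SVP, in electronic energy in the gas phase, lowers the barrier, counted from the separated molecules, by 1.6 kcal/mol. Going from B3LYP-D3(BJ)/def2-SVP to ωB97X-D/def2-SVP//B3LYP-D3(BJ)/def2-SVP, in electronic energy in the gas phase, raises the barrier, counted from the separated molecules, by 1.6 kcal/mol.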